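I start with what the two paths share. The partners are the same: `C/[N+:2]([CH2-:7])=[CH:10]/[C:3](C)=[O:6]` and `C[C:9]#[C:1]c1ncco1`. In the charged partner, N2 carries the positive charge and C7 the negative one. C7 is a methylene end. N2 also holds a methyl group and is double-bonded to C10. C10 bears the acetyl group, with C3 as its carbonyl carbon and O6 as its oxygen. In the alkyne, C1 and C9 are joined by a triple bond. C9 carries a methyl group. C1 carries the oxazole ring.

The labels stay fixed across both paths. C1 is always the carbon with the oxazole ring. C9 is always the carbon with the methyl group. Each path forms two bonds. Each drawn product holds a ring of five atoms. C1-C9 is a triple bond in the alkyne and a double bond in each product, and N2-C10 drops from a double bond to a single bond. What stays untouched? The acetyl group stays on C10 and the methyl group stays on N2.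

Now the fork. It lies in which alkyne carbon meets which end of the charged partner. Path 2 is drawn `C/[N+:2]([CH2-:7])=[CH:10]/[C:3](C)=[O:6].C[C:9]#[C:1]c1ncco1>>C[N:2]1[CH2:7][C:9](C)=[C:1](c2ncco2)[C@@H:10]1[C:3](C)=[O:6]`. Here C10-C1 forms and C7-C9 forms. The oxazole ring then stands on the ring carbon next to C10, and the methyl group on the ring carbon next to C7. Path 1 is drawn `C/[N+:2]([CH2-:7])=[CH:10]/[C:3](C)=[O:6].C[C:9]#[C:1]c1ncco1>>C[N:2]1[CH2:7][C:1](c2ncco2)=[C:9](C)[C@H:10]1[C:3](C)=[O:6]`. Here C10-C9 forms and C7-C1 forms. The two substituents trade places.

Same atoms, two pairings. For progress along a bond I use bond orders: bond orders are Wiberg bond orders in the IAO basis, at B3LYP-D3(BJ)/def2-SVP. How far have the new bonds come at each transition state? What barrier does each path have? Does either path stand apart?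

I walk along path 2 now. In each transition state, the C3-O6 carbonyl group is s-cis to the reacting N2-C10 double bond. Which of the two forming bonds is the tighter contact here? C7-C9 at the transition state of path 2, 2.37 Å, is shorter than C10-C1, 2.49 Å. And in bond order? C10-C1 has covered 19% of the way to its product bond order at the transition state of path 2, and C7-C9 has covered 24% of the way to its product bond order.

The same questions go to path 1. C10-C9 at the transition state of path 1, 2.56 Å, is longer than C7-C1, 2.30 Å. C10-C9 has covered 19% of the way to its product bond order at the transition state of path 1, and C7-C1 has covered 25% of the way to its product bond order.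

Where on the path do these saddle points stand? The transition state is early in both paths.

Now the energies. Unless the sentence names something else, read every energy as electronic energy at ωB97M-V/def2-TZVP on geometries from B3LYP-D3(BJ)/def2-SVP in the gas phase and every barrier as measured from the complex of the two partners. How high does each saddle point stand? The barrier in electronic energy above the complex of the two partners at ωB97M-V/def2-TZVP//B3LYP-D3(BJ)/def2-SVP in the gas phase on path 2, 13.5 kcal/mol, and that on path 1, 13.5 kcal/mol, are about the same. As a single gap, the barrier in electronic energy above the complex of the two partners at ωB97M-V/def2-TZVP//B3LYP-D3(BJ)/def2-SVP in the gas phase of path 1 and that of path 2 lie 0.0 kcal/mol apart, which counts as about the same. Can I name a path from this? Path 1 and path 2 lie too close to name a winner.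

I turn to the other end of each path, the product minimum. The reaction energy in electronic energy between the minima at the two ends of the path at ωB97M-V/def2-TZVP//B3LYP-D3(BJ)/def2-SVP in the gas phase on path 2, -63.3 kcal/mol, is lower than that on path 1, -59.4 kcal/mol.

The calculation also carries a second pair of barriers. Path 2 has a barrier on path 2 of 13.1 kcal/mol in electronic energy above the complex of the two partners at B3LYP-D3(BJ)/def2-SVP in the gas phase. Path 1 has a barrier on path 1 of 13.3 kcal/mol in electronic energy above the complex of the two partners at B3LYP-D3(BJ)/def2-SVP in the gas phase.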